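`C[Se@:1](=[O:4])[C:8]1([CH:7]2CCC2)CCC1`

Se1 carries a methyl group, the oxygen O4 and the ring carbon C8. The molecule holds two four-membered carbon rings, linked by a single bond. C8 belongs to one ring and has no hydrogen of its own. Its neighbour C7 belongs to the other ring and carries one hydrogen, H7. Along the bonds, the way from the oxygen to that hydrogen runs O4, Se1, C8, C7, H7.

The step as drawn: `C[Se@:1](=[O:4])[C:8]1([CH:7]2CCC2)CCC1>>C[Se:1][OH:4].C1C[C:8](=[C:7]2CCC2)C1`. Reading the two sides against each other, H7-C7 breaks, C8-Se1 breaks, and H7-O4 forms as a new bond. Se1-O4 drops to a single bond; C7-C8 rises to a double bond, and this bond joins the two rings in `C1C[C:8](=[C:7]2CCC2)C1`. The selenium fragment comes off as `C[Se:1][OH:4]`, with the methyl group on Se1 and the former H7 on O4.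

The step drawn here, read from left to right, is a selenoxide syn elimination.

The saddle point of this step and the minima on both sides were optimised at B3LYP-D3(BJ)/def2-SVP. The energies at B3LYP/6-31G(d) and ωB97X-D/def2-TZVP are single points on those same geometries. For these notes, the level is B3LYP-D3(BJ)/def2-SVP in the gas phase, the energies are given in electronic energy and a barrier is counted from the reactant at its lowest located minimum, unless something else is named. Open questions for this one saddle point: how far does the barrier shift at each single-point level? How high is it at each level? And where do the separate products stand against the reactant?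

Taking the single points one at a time, from B3LYP-D3(BJ)/def2-SVP to B3LYP/6-31G(d)//B3LYP-D3(BJ)/def2-SVP the barrier, counted from the reactant at its lowest located minimum, moves by 0.9 kcal/mol: the two values count as about the same; both barriers are in electronic energy in the gas phase. For the remaining single point, from B3LYP-D3(BJ)/def2-SVP to ωB97X-D/def2-TZVP//B3LYP-D3(BJ)/def2-SVP the barrier, counted from the reactant at its lowest located minimum, rises by 8.1 kcal/mol; both barriers are in electronic energy in the gas phase.

Those are the shifts, and the barriers themselves come next. On the geometries optimised at B3LYP-D3(BJ)/def2-SVP, the saddle point's and those of the minima on both sides, the barrier in electronic energy above the reactant at its lowest located minimum in the gas phase comes to 18.8 kcal/mol at B3LYP-D3(BJ)/def2-SVP, 17.9 kcal/mol at B3LYP/6-31G(d) and 26.9 kcal/mol at ωB97X-D/def2-TZVP.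

Now the energy of the whole step, products against reactant. For the geometry's own level the calculation has a reaction energy of 3.3 kcal/mol between the separate, relaxed molecules of the two sides, in electronic energy at B3LYP-D3(BJ)/def2-SVP in the gas phase. Next in the same order stands a reaction energy of -6.9 kcal/mol between the separate, relaxed molecules of the two sides, in electronic energy at B3LYP/6-31G(d)//B3LYP-D3(BJ)/def2-SVP in the gas phase. Last comes a reaction energy of 3.7 kcal/mol between the separate, relaxed molecules of the two sides, in electronic energy at ωB97X-D/def2-TZVP//B3LYP-D3(BJ)/def2-SVP in the gas phase.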